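`O=c1o[cH:1][cH:9][cH:3][cH:5]1.CC(=O)N(C)[C:7](C)=[CH2:6]`

Two bonds to make, C5-C6 and C1-C7, and none to break outright: `O=c1o[cH:1][cH:9][cH:3][cH:5]1.CC(=O)N(C)[C:7](C)=[CH2:6]>>CC(=O)N(C)[C@@:7]1(C)[C@H:1]2OC(=O)[C@H:5]([CH:3]=[CH:9]2)[CH2:6]1`.

The step drawn here, read from left to right, is a Diels-Alder reaction of a 2-pyrone with an alkene.

On the left, the pyrone `O=c1[cH:5][cH:3][cH:9][cH:1]o1` is a six-membered ring of five carbons and one oxygen. The ring oxygen is bonded to the carbonyl carbon on one side and to C1 on the other, and the path from C1 runs through C9 and C3 to C5, which is bonded to the carbonyl carbon. Each of these four labelled carbons carries one hydrogen. The other molecule, the alkene `[CH2:6]=[C:7](C)N(C)C(C)=O`, has C6 as its methylene end. C7, its partner in the double bond, carries a methyl group and a nitrogen, and that nitrogen bears a methyl group and an acetyl group.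

On the right stands one molecule, `CC(=O)N(C)[C@:7]1(C)[CH2:6][C@H:5]2[CH:3]=[CH:9][C@@H:1]1OC2=O`, a bridged bicycle with C1 and C5 as its bridgeheads. Three bridges of two atoms link them: the ring oxygen with the carbonyl carbon, which is now a lactone bridge; C9 with C3; and C7 with C6. The new bond C5-C6 joins the methylene end to the ring carbon bearing the carbonyl carbon. The new bond C1-C7 joins the nitrogen-bearing carbon to the ring carbon bearing the oxygen. C6-C7 drops to a single bond. C9-C1 and C5-C3 each drop to a single bond, and C3-C9 rises to a double bond. C1, C5 and C7 are drawn as stereocentres in the product.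

Electronic energies in the gas phase are used throughout; one set of geometries, optimised at B3LYP-D3(BJ)/def2-SVP, serves both levels; a reaction energy is the difference between the separate, relaxed molecules of the two sides.

At B3LYP-D3(BJ)/def2-SVP this step's reaction energy is -21.1 kcal/mol; at ωB97M-V/def2-TZVP it is -26.9 kcal/mol, a shift of -5.8 kcal/mol.

Over 317 counted steps of this class, shifts run from -6.4 kcal/mol to -4.2 kcal/mol in eight cases of ten, with a median of -5.2 kcal/mol; this step, one of those counted, lies inside that span.

For a further step in this class, the estimate of the reaction energy at ωB97M-V/def2-TZVP is the value at B3LYP-D3(BJ)/def2-SVP less 5.2 kcal/mol; 1.2 kcal/mol is the margin (how far that span reaches from its median); the margin tells how well the one level can stand in for the other in this class, not how accurate either is.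

This step by the rule: -21.1 kcal/mol less 5.2 kcal/mol comes to -26.3 kcal/mol, where ωB97M-V/def2-TZVP gives -26.9 kcal/mol; the difference, 0.6 kcal/mol, is inside the margin.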